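The bonds to be made and broken are named by the atom labels in the reaction as drawn, `C[c:6]1nc[cH:1][n:8][n:4]1.c1cncc([C:9]#[CH:5])c1>>C[c:6]1nc[cH:1][cH:5][c:9]1-c1cccnc1.[N:8]#[N:4]`. The step drawn here, read from left to right, is a Diels-Alder reaction of a triazine or pyridazine with an alkyne in which dinitrogen leaves in the same kinetic step. From the saddle point the path followed at this level leads down to the aromatic ring and dinitrogen and passes the bicyclic adduct's geometry without stopping at a minimum. The left side holds two molecules. One is the triazine `C[c:6]1nc[cH:1][n:8][n:4]1`, a six-membered ring of three nitrogen and three carbon atoms. In this ring N4 and N8 are neighbours, N4 is bonded to C6, and N8 is bonded to C1. C6 and C1 lie opposite each other, with N4 and N8 on one side of the ring and the remaining nitrogen and carbon atoms on the other. C6 carries a methyl group and C1 a hydrogen atom. The other molecule is the terminal alkyne `[CH:5]#[C:9]c1cccnc1`, in which C9 carries a pyridine ring and C5 a hydrogen atom. The right side also holds two molecules: `C[c:6]1nc[cH:1][cH:5][c:9]1-c1cccnc1`, a methyl-substituted pyridine with a second pyridine ring attached at C9, and dinitrogen, `[N:8]#[N:4]`. New on the product side are C6-C9 and C1-C5, each joining a carbon atom of the triazine to a carbon atom of the alkyne. Gone are C6-N4 and N8-C1, the two ring bonds to the nitrogen pair. N4-N8 is now the triple bond of dinitrogen. C9-C5, a triple bond in the alkyne, is now a ring bond of the new pyridine. A reaction energy here is the product side's energy less the reactant side's, taken between the separate, relaxed molecules of the two sides; energies, geometries and harmonic frequencies alike come from B3LYP-D3(BJ)/def2-SVP, gas phase; in this class two molecules become two others; free energies are for ideal gases at 298.15 K, each species at 1 atm. This step's reaction energy: -95.1 kcal/mol in electronic energy, -90.6 kcal/mol in free energy; the correction is +4.5 kcal/mol. Of this correction +1.4 kcal/mol is zero-point energy and thermal enthalpy and +3.1 kcal/mol the entropy term. Over 2,071 computed steps of every class in which two molecules become two others (up to 23 non-hydrogen atoms), +1.9 kcal/mol is the median correction, and from +0.1 kcal/mol to +3.7 kcal/mol lie four in five; a step of an unknown class can go by this: add 1.9 kcal/mol to its electronic reaction energy, give or take 1.8 kcal/mol. A step run backwards has the opposite correction, though, so that estimate holds only for steps like those counted. Among 156 counted steps of this class the median correction is +3.9 kcal/mol; +2.1 kcal/mol to +4.9 kcal/mol holds four in five; this step lies inside that range. With the class known, add 3.9 kcal/mol to a further step's electronic reaction energy to get the one in free energy, with a margin of 1.8 kcal/mol, that range's farthest reach from its median; it is the correction's spread that the margin measures: how accurate the reaction energy is at this level is another matter. On this step, by the count of molecules alone, -95.1 kcal/mol plus 1.9 kcal/mol gives -93.2 kcal/mol, 2.6 kcal/mol from the computed -90.6 kcal/mol: outside the count's margin of 1.8 kcal/mol. Worked with the class's median, -95.1 kcal/mol plus 3.9 kcal/mol comes to -91.2 kcal/mol, 0.6 kcal/mol from the computed -90.6 kcal/mol, inside the class's margin of 1.8 kcal/mol; of the two the class's rule lands nearer.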